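`C[N:8]1[C:1](=[O:5])[C:7](=O)[C:3](Cl)=[C:2]1c1ccncc1>>C/[N:8]=[C:2](\c1ccncc1)[C:3](Cl)=[C:7]=O.[C-:1]#[O+:5]`

`C[N:8]1[C:1](=[O:5])[C:7](=O)[C:3](Cl)=[C:2]1c1c(F)c(F)c(F)c(F)c1F>>C/[N:8]=[C:2](\c1c(F)c(F)c(F)c(F)c1F)[C:3](Cl)=[C:7]=O.[C-:1]#[O+:5]`

The two reactions drawn here belong to one class: read from left to right, each is a loss of carbon monoxide from a pyrrole-2,3-dione to an imidoylketene.

The single change between the two structures is the group on C2: a 4-pyridyl ring in the 4-pyridyl member, a pentafluorophenyl ring in the pentafluorophenyl member. Everything else in the drawings is common to both. Each reactant is a five-membered ring with one nitrogen atom and four carbon atoms. Its atoms run N8, C1, C7, C3, C2 and back to N8. N8 carries a methyl group. C1 and C7 are adjacent carbonyl carbons, with O5 on C1. C3 carries a chlorine atom and is double-bonded to C2.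

Two bonds break in both reactions, N8-C1 and C1-C7, and none forms. C1 leaves with O5 as carbon monoxide, and C1-O5 is drawn as a triple bond in that product. The remaining chain is open: N8-C2 rises to a double bond, C3-C2 drops to a single bond, and C7-C3 rises to a double bond, which gives the ketene unit of C3, C7 and its oxygen, with the chlorine atom still on C3. The varied group stands on C2, an atom in neither breaking bond, and directly next to N8, which loses its bond to C1. C2 keeps the group in the product, where it sits on the imine carbon, between N8 and C3.

Every barrier below is an electronic energy in the gas phase; each structure is the one optimised at B3LYP-D3(BJ)/def2-SVP, whatever the level of its energy; either member's barrier starts from the reactant at its lowest located minimum; no lower barrier is named where the two lie within 1.0 kcal/mol.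

For the 4-pyridyl member the barrier at B3LYP/def2-SVP is 50.4 kcal/mol, for the pentafluorophenyl member it is 49.0 kcal/mol: the pentafluorophenyl member has the lower one, by 1.4 kcal/mol.

The barriers at B3LYP-D3(BJ)/def2-SVP are 49.9 kcal/mol for the 4-pyridyl member and 48.2 kcal/mol for the pentafluorophenyl member; the pentafluorophenyl member's is the lower by 1.7 kcal/mol.

The barriers move by -0.5 kcal/mol for the 4-pyridyl member and by -0.8 kcal/mol for the pentafluorophenyl member between B3LYP/def2-SVP and B3LYP-D3(BJ)/def2-SVP; the gap, the pentafluorophenyl member's barrier less the 4-pyridyl member's, goes from -1.4 kcal/mol to -1.7 kcal/mol: a move of 0.3 kcal/mol.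

For the 202 pairs counted in this class, which 139 reactions make up, a single barrier moves by a median of 0.6 kcal/mol, the gap of a pair by a median of 0.2 kcal/mol, signs left aside; eight of ten gaps keep within 0.3 kcal/mol; among the 143 pairs with a called gap at B3LYP/def2-SVP the order is the same at B3LYP-D3(BJ)/def2-SVP for 136, the other way round for none and too close to call for 7; the count holds this pair too.

As for a further pair of this class, the gap at B3LYP-D3(BJ)/def2-SVP is usually found within 0.3 kcal/mol of the gap at B3LYP/def2-SVP; the barriers themselves move at least twice as far: 0.6 kcal/mol in the median against 0.2 kcal/mol; these numbers are on the change of level alone, not on how true either level is.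

This pair's gap moves by 0.3 kcal/mol, within the 0.3 kcal/mol that eight of ten keep; the order of the two holds, with the pentafluorophenyl member the lower at B3LYP/def2-SVP as at B3LYP-D3(BJ)/def2-SVP.

How often such an estimate holds was counted on some computed cases of the class; for further cases it may hold less often.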